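The reaction `C/[N+:4]([CH2-:2])=[CH:1]\C.C[C:7]#[C:6]c1ccco1>>C[N:4]1[CH2:2][C:6](c2ccco2)=[C:7](C)[C@@H:1]1C` joins the azomethine ylide `[CH2-:2]/[N+:4](C)=[CH:1]/C` to the alkyne `C[C:7]#[C:6]c1ccco1`, and the second member joins the same ylide to `C[C:7]#[C:6]CCC`. In both members N4 is bonded to C1, which bears a methyl group, and to C2, a methylene end. C7 of the triple bond bears a methyl group in both alkynes. C1-C7 and C2-C6 form, a five-membered ring closes around N4, C6-C7 drops to a double bond, and C1-N4 drops to a single bond. The one change sits on C6, an atom that gains a bond: a 2-furyl group in one member, a propyl group in the other.

One would expect the ylide to be the electron-rich partner, and the barrier should depend mainly on how well the alkyne can accept electron density. A propyl chain should donate a little electron density into the triple bond and should offer no conjugation. The forecaster reasoned that a 2-furyl ring would lower the empty orbital of the alkyne through conjugation and would spread the charge developing on C6 and C7. The forecaster thought that some of this conjugation would be lost as C6 rehybridized, and that this would keep the gap moderate. The forecaster concluded that the 2-furyl member should have the clearly lower barrier.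

What follows is electronic energy at ωB97M-V/def2-TZVP on geometries from B3LYP-D3(BJ)/def2-SVP in the gas phase, with each barrier counted from the separated molecules, wherever nothing else is named. The blind forecast that the 2-furyl member would have the lower barrier holds: the barrier in electronic energy above the separated molecules at ωB97M-V/def2-TZVP//B3LYP-D3(BJ)/def2-SVP in the gas phase for the propyl member, 1.4 kcal/mol, is higher than that for the 2-furyl member, -1.2 kcal/mol. On the size of the gap, the blind forecast of 4.0 kcal/mol for the gap by which the 2-furyl member would lie below the other, both barriers taken in electronic energy above the separated molecules at ωB97M-V/def2-TZVP//B3LYP-D3(BJ)/def2-SVP in the gas phase, came out 1.4 kcal/mol too large, which counts as a hit. In the calculation, the barrier in electronic energy above the separated molecules at ωB97M-V/def2-TZVP//B3LYP-D3(BJ)/def2-SVP in the gas phase of the propyl member lies 2.6 kcal/mol above that of the 2-furyl member.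

The change sits on C6, an atom that gains a bond. The bond to look at next is C2-C6. In the optimised structures, C2-C6 at the transition state of the 2-furyl member, 2.62 Å, is longer than that bond at the transition state of the propyl member, 2.50 Å. The bond orders are of Wiberg's kind, in the IAO basis, at B3LYP-D3(BJ)/def2-SVP. Turning to the remaining measures of the two saddle points, the two members are about the same in the C1-C7 distance, the mean share of their change in bond order that the two forming bonds have made and the synchronicity, all at the transition state. Within the 2-furyl member, C2-C6 at the transition state of the 2-furyl member, 2.62 Å, is longer than C1-C7, 2.56 Å, and C1-C7 and C2-C6 are about equally far along at the transition state of the 2-furyl member. Within the propyl member, C1-C7 at the transition state of the propyl member, 2.57 Å, is longer than C2-C6, 2.50 Å, and C2-C6 and C1-C7 are about equally far along at the transition state of the propyl member. On the position of the saddle point along the path, the transition state is early in both members. At the end of the step, with the ring closed, the reaction energy in electronic energy between the separate, relaxed molecules of the two sides at ωB97M-V/def2-TZVP//B3LYP-D3(BJ)/def2-SVP in the gas phase for the 2-furyl member, -92.8 kcal/mol, is lower than that for the propyl member, -90.0 kcal/mol. Beside these energies stands a second pair of barriers: the barrier in electronic energy above the separated molecules at B3LYP-D3(BJ)/def2-SVP in the gas phase for the 2-furyl member, -3.6 kcal/mol, is lower than that for the propyl member, -0.8 kcal/mol.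

Does the C2-C6 distance at the transition state go along with the barrier here?

In this pair the lower barrier in electronic energy above the separated molecules at ωB97M-V/def2-TZVP//B3LYP-D3(BJ)/def2-SVP in the gas phase goes with the longer C2-C6 distance at the transition state.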